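The bonds at stake stand in `CC(C)(C)/[CH:3]=[CH:4]/C(=[OH+])[CH:1]=[CH2:5]>>CC(C)(C)[C@H:3]1[CH2:5][CH+:1]C(O)=[CH:4]1`: C5-C3, C5-C1 and C4-C3.

The step drawn here, read from left to right, is a Nazarov cyclisation.

What is the reactant, `C=CC(=[OH+])/C=C/C(C)(C)C`? It is an open-chain cation. At the middle of the chain stands a carbon doubly bonded to an oxygen, and that oxygen carries one hydrogen and the formal positive charge. This oxygen-bearing carbon holds two alkenyl arms.

What do the arms carry? In one arm, C1 is joined to the oxygen-bearing carbon and doubly bonded to C5, a methylene end with nothing further on it. In the other arm, C4 is joined to the oxygen-bearing carbon and doubly bonded to C3, and that double bond is drawn trans. C3 carries a tert-butyl group and one hydrogen. C1 and C4 each carry one hydrogen. The chain of reacting carbons therefore runs C5, C1, the oxygen-bearing carbon, C4, C3, with C5 and C3 at its two ends.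

Which bonds change, and how? C5-C3 forms, between the two ends of that chain. C5-C1 drops to a single bond. C4-C3 drops to a single bond. Nothing breaks and nothing leaves, so reactant and product are isomers, each with one positive charge.

What is new in the product, `CC(C)(C)[C@@H:3]1[CH:4]=C(O)[CH+:1][CH2:5]1`? It holds a five-membered ring of carbons, closed by the new bond. C3 is now a stereocentre bearing the tert-butyl group and its hydrogen, and C5 is a ring methylene. The formal positive charge stands on C1. The oxygen is a neutral hydroxyl group, and its carbon is doubly bonded to C4.

In this class one molecule passes through the saddle point; level, geometries and harmonic frequencies: B3LYP-D3(BJ)/def2-SVP, gas phase; both barriers count from the reactant at its lowest located minimum.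

Vibrations keep half a quantum each even at absolute zero: the zero-point energy; its change on the way to the saddle point goes into the barrier.

In electronic energy 22.9 kcal/mol, with zero-point energy 21.9 kcal/mol: this reaction's correction comes to -1.0 kcal/mol.

133 reactions of the class are counted: their median correction is -0.8 kcal/mol, and four of five run from -1.0 kcal/mol to -0.5 kcal/mol.

For a further reaction of the class: its electronic barrier less 0.8 kcal/mol, margin 0.3 kcal/mol: enough in at least four of five counted reactions.

What the median correction gives here, 22.1 kcal/mol, misses the computed 21.9 kcal/mol by 0.2 kcal/mol: inside the margin.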